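The question is how high the barrier of this cycloaddition lies, how long the two new bonds are at the transition state, and whether that transition state comes early on the path.

The forecaster could see the structures, the bonds that change, the level and the medium, and it could see no number of the calculation, neither an energy nor a length. Partner A is `[O-:6][N+:3]#[C:1]c1ccc(F)cc1`, which bears C1, N3 and O6, and partner B is `[CH2:4]=[C:5](C)C(F)(F)F`, which bears C4 and C5. In partner A, C1 carries the fluorophenyl ring and is joined to N3, and N3 is joined to O6; N3 bears a positive formal charge and O6 a negative one. Partner B has a double bond between C4 and C5. C4 is a methylene end, while C5 carries a methyl group and a trifluoromethyl group. Two bonds form, C1-C5 and O6-C4, while C5-C4 drops to a single bond and C1-N3 drops to a double bond. A ring of five atoms closes.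

The forecaster reasoned that the trifluoromethyl group would lower the orbitals of partner B, which should help the addition. The forecaster expected the two groups on C5 to raise the barrier, and it judged that the barrier would lie in the upper part of the range for additions of this kind. C1-C5 should form at the carbon that bears both groups, and those groups should slow it. The forecaster expected C1-C5 to be the shorter of the two forming bonds, since the bond from oxygen to carbon should lag. Both distances should stay well beyond final bond lengths, and the dipole should have bent only partway. The forecaster concluded that the transition state would be early, since partner B should be electron-poor and the reaction should be strongly exothermic.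

Now to the calculation. Unless something else is named, an energy here is an electronic energy at PBE0-D3(BJ)/def2-TZVP on geometries from B3LYP-D3(BJ)/def2-SVP in the gas phase, and a barrier is counted from the separated molecules. The search over the surface ends at a saddle point with a single imaginary frequency of 413i cm-1, and the path has a single stage. For the frontier orbitals of the two partners, the gap from the HOMO of partner A to the LUMO of partner B at B3LYP-D3(BJ)/def2-SVP, 6.0 eV, is smaller than the gap from the HOMO of partner B to the LUMO of partner A at B3LYP-D3(BJ)/def2-SVP, 6.3 eV.

As to the height of the climb, on the geometries optimised at B3LYP-D3(BJ)/def2-SVP, the saddle point's and those of the minima on both sides, the barrier in electronic energy above the separated molecules in the gas phase comes to 10.0 kcal/mol at B3LYP-D3(BJ)/def2-SVP, 8.0 kcal/mol at B3LYP-D3(BJ)/6-31G(d), 12.8 kcal/mol at M06-2X/6-31G(d), 15.1 kcal/mol at ωB97X-D/6-311+G(d,p) and 13.9 kcal/mol at PBE0-D3(BJ)/def2-TZVP. The blind forecast of 15.0 kcal/mol for the barrier in electronic energy above the separated molecules at PBE0-D3(BJ)/def2-TZVP//B3LYP-D3(BJ)/def2-SVP in the gas phase came out 1.1 kcal/mol too high, which counts as a hit. For the change from the two molecules to the ring, the calculation arrives at a -41.6 kcal/mol reaction energy in electronic energy between the separate, relaxed molecules of the two sides at PBE0-D3(BJ)/def2-TZVP//B3LYP-D3(BJ)/def2-SVP in the gas phase.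

The geometry of the saddle point comes next. The optimised structure has C1-C5 measuring 2.27 Å at the transition state. The forecast of 2.20 Å for C1-C5 came out 0.07 Å too short, which counts as a hit. The other forming bond appears with O6-C4 measuring 2.15 Å. The forecast of 2.35 Å for O6-C4 came out 0.20 Å too long. The forecast that C1-C5 would be the shorter of the two forming bonds does not hold. The path runs on to the ring, which has C1-C5 measuring 1.54 Å at the product end of the path and O6-C4 measuring 1.43 Å. In the motion across the saddle point, the two bonds divide the work: of the stretching of the two forming bonds in the imaginary mode, C1-C5 makes up 58%.

The remaining part of the question turns on bond orders and charges, and by bond order is meant the Wiberg bond order in the IAO basis, by charge the IAO charge, at B3LYP-D3(BJ)/def2-SVP. Of the two new bonds at the saddle point, the bond order of C1-C5 at the transition state, 0.28, and that of O6-C4, 0.30, are about the same. The bonds that the partners bring with them stand as follows in the same structure: a bond order of 2.08 for C1-N3 at the transition state, a bond order of 1.56 for C5-C4 and a bond order of 1.39 for O6-N3. Between the two partners, the calculation finds a net charge of 0.01 e on partner A at the transition state and a net charge of -0.01 e on partner B at the transition state. The saddle point also has a synchronicity of 0.97 at the transition state, and along the path O6-C4 and C1-C5 change together. C1-C5 has covered 29% of the way to its product bond order at the transition state, and O6-C4 has covered 31% of the way to its product bond order. On average the two forming bonds stand at 30% of their change in bond order. The blind forecast that the transition state would be early holds: this is an early transition state.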